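`CC(=O)C[S:4]C.C[CH2:5][S+:9](C)C`

Start with the scheme as you would draw it on the board. In the neutral partner, S4 carries a methyl group and a methylene that leads straight to a ketone carbonyl. In the cation, S9 bears the formal positive charge and three carbon groups: two methyls and an ethyl, attached through its methylene carbon C5. The whole step reads `CC(=O)C[S:4]C.C[CH2:5][S+:9](C)C>>CC(=O)C[S@@+:4](C)[CH2:5]C.C[S:9]C`. The step drawn here, read from left to right, is a bimolecular transfer of an alkyl group from an onium salt to a sulfide. The new bond S4-C5 forms and C5-S9 breaks, and the charge moves from one sulfur to the other. The sulfur of the product carries three different carbon groups, and the neutral piece left over is a sulfide with two methyls.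

From these structures one would expect S4 to be a somewhat weaker nucleophile, with the carbonyl pulling electron density from it. The forecaster reasoned that the leaving sulfide would be the better electron donor of the two. It reasoned that the ethyl group should prefer the richer sulfur, and that the equilibrium should lie toward the reactants. The forecaster expected a reaction running slightly uphill. For the barrier, the forecaster pictured a trigonal carbon held between two soft, weakly bonding sulfur atoms. It expected the extra methyl on C5 to raise the barrier, and it expected the weakened S4 to add a little more. The forecaster assumed only weak pre-association of the two partners.

Now for the numbers, and first the convention: barriers are counted from the separated molecules; unless something else is named they are given in electronic energy, in a conductor-like polarizable continuum model of acetonitrile, at ωB97M-V/def2-TZVP//B3LYP-D3(BJ)/ma-def2-SVP (with p functions on hydrogen); the geometries were optimised in that medium too. For the separated partners the calculation finds a 27.6 kcal/mol barrier in electronic energy above the separated molecules at ωB97M-V/def2-TZVP//B3LYP-D3(BJ)/ma-def2-SVP (with p functions on hydrogen) in a conductor-like polarizable continuum model of acetonitrile. On the height of that climb, the blind forecast of 27.0 kcal/mol for the barrier in electronic energy above the separated molecules at ωB97M-V/def2-TZVP//B3LYP-D3(BJ)/ma-def2-SVP (with p functions on hydrogen) in a conductor-like polarizable continuum model of acetonitrile was 0.6 kcal/mol too low, which counts as a hit.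

The saddle point stays the same from here on, and only the bookkeeping changes. Zero-point energy comes in first, with a 26.4 kcal/mol barrier in electronic energy with zero-point energy above the separated molecules at ωB97M-V/def2-TZVP//B3LYP-D3(BJ)/ma-def2-SVP (with p functions on hydrogen) in a conductor-like polarizable continuum model of acetonitrile. Enthalpy gives a 27.2 kcal/mol barrier in enthalpy above the separated molecules at ωB97M-V/def2-TZVP//B3LYP-D3(BJ)/ma-def2-SVP (with p functions on hydrogen) in a conductor-like polarizable continuum model of acetonitrile. The step to free energy brings a 36.1 kcal/mol barrier in free energy (harmonic, 1 atm) above the separated molecules at ωB97M-V/def2-TZVP//B3LYP-D3(BJ)/ma-def2-SVP (with p functions on hydrogen) in a conductor-like polarizable continuum model of acetonitrile. The treatment of low modes after Grimme gives each vibration an entropy lying between that of a harmonic oscillator and that of a free rotor, closer to the rotor the softer the vibration, while zero-point energy and enthalpy stay harmonic. With that treatment the calculation arrives at a 38.2 kcal/mol barrier in free energy (low modes after Grimme, 1 atm) above the separated molecules at ωB97M-V/def2-TZVP//B3LYP-D3(BJ)/ma-def2-SVP (with p functions on hydrogen) in a conductor-like polarizable continuum model of acetonitrile. A change of standard state leaves the harmonic treatment with a 34.2 kcal/mol barrier in free energy (harmonic, 1 M) above the separated molecules at ωB97M-V/def2-TZVP//B3LYP-D3(BJ)/ma-def2-SVP (with p functions on hydrogen) in a conductor-like polarizable continuum model of acetonitrile. The low-mode treatment in that standard state has a 36.3 kcal/mol barrier in free energy (low modes after Grimme, 1 M) above the separated molecules at ωB97M-V/def2-TZVP//B3LYP-D3(BJ)/ma-def2-SVP (with p functions on hydrogen) in a conductor-like polarizable continuum model of acetonitrile.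

The other place to start counting is the complex that the two partners form at the reactant end of the path. From that complex the same saddle point has a 32.1 kcal/mol barrier in electronic energy above the complex of the two partners at ωB97M-V/def2-TZVP//B3LYP-D3(BJ)/ma-def2-SVP (with p functions on hydrogen) in a conductor-like polarizable continuum model of acetonitrile. Free energy from there shows a 29.7 kcal/mol barrier in free energy (harmonic, 1 atm) above the complex of the two partners at ωB97M-V/def2-TZVP//B3LYP-D3(BJ)/ma-def2-SVP (with p functions on hydrogen) in a conductor-like polarizable continuum model of acetonitrile. How far apart do the two zeros lie? Counted from the complex of the two partners the barrier in electronic energy at B3LYP-D3(BJ)/ma-def2-SVP (with p functions on hydrogen) in a conductor-like polarizable continuum model of acetonitrile is 5.5 kcal/mol higher than counted from the separated molecules. The depth of the complex is no sharp number here: in a double-zeta basis close partners borrow each other's basis functions, and that lowers both the complex and the transition state by a few kcal/mol against the separated molecules.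

That leaves the far side of the saddle point, where the new sulfur cation and the freed sulfide end up. The path closes with a reaction energy in electronic energy between the minima at the two ends of the path at B3LYP-D3(BJ)/ma-def2-SVP (with p functions on hydrogen) in a conductor-like polarizable continuum model of acetonitrile that comes to 4.2 kcal/mol. The calculation also has a reaction energy in electronic energy between the minima at the two ends of the path at ωB97M-V/def2-TZVP//B3LYP-D3(BJ)/ma-def2-SVP (with p functions on hydrogen) in a conductor-like polarizable continuum model of acetonitrile that comes to 5.0 kcal/mol. The two sides show a reaction energy in electronic energy between the separate, relaxed molecules of the two sides at ωB97M-V/def2-TZVP//B3LYP-D3(BJ)/ma-def2-SVP (with p functions on hydrogen) in a conductor-like polarizable continuum model of acetonitrile that comes to 3.3 kcal/mol. The blind forecast of 3.0 kcal/mol for the reaction energy in electronic energy between the separate, relaxed molecules of the two sides at ωB97M-V/def2-TZVP//B3LYP-D3(BJ)/ma-def2-SVP (with p functions on hydrogen) in a conductor-like polarizable continuum model of acetonitrile was 0.3 kcal/mol too low, which counts as a hit.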